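Let us put the structures on the board and take our time with them: `C[C@H:5]1[CH:9]=[C:7](c2ccccc2)[CH2:2][S:4]1(=O)=O>>C/[CH:5]=[CH:9]/[C:7](c1ccccc1)=[CH2:2].O=[S:4]=O`. The step drawn here, read from left to right, is a cheletropic loss of sulfur dioxide from a 3-sulfolene to a diene.

On seeing these structures the forecaster reasoned that the ring would shed its sulfur dioxide in one motion. It expected the two carbon-sulfur bonds to break in that same motion.

Before we follow that thought further, let us read the drawing ourselves. The ring of the reactant has five atoms. S4 carries two oxygens and is bonded to C5 and to C2. C5 carries a methyl group, C7 carries a phenyl group, and C2 is a methylene end. On the product side, C5-S4 and C2-S4 break. C5-C9 rises to a double bond, C7-C2 rises to a double bond, and C9-C7 drops to a single bond. Sulfur dioxide leaves as a molecule of its own, and the four carbons stay behind as a diene.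

Now back to the forecaster and its view of the two ends of the ring. The forecaster reasoned that the methyl group on C5 would stabilise the radical-like character developing at that carbon. That should make C5-S4 the more stretched bond at the transition state. The forecaster argued that the phenyl group on C7 would help as well, though less directly than a group on the breaking centre itself. The forecaster expected C2-S4 to be the shorter of the two bonds at that point. The transition state should be central in character. The forecaster thought that both groups would lower the barrier relative to the bare parent ring.

So we have a set of questions to put to the calculation, and we take the distances one end at a time. We start at the methyl end of the ring. The optimised structures give a C5-S4 distance of 1.85 Å at the reactant end of the path and a C5-S4 distance of 2.45 Å at the transition state. The forecast of 2.45 Å for C5-S4 is exactly the calculated value and counts as a hit.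

We move across the ring to the methylene end. Here the calculation has a C2-S4 distance of 1.83 Å at the reactant end of the path and a C2-S4 distance of 2.14 Å at the transition state. The forecast of 2.30 Å for C2-S4 is 0.16 Å longer than the calculated value.

Distances are one measure, and the bonds themselves are another. Bond orders are Wiberg bond orders in the IAO basis and charges are IAO charges, at B3LYP-D3(BJ)/def2-SVP. At the saddle point the two bonds to sulfur show C5-S4 with a bond order of 0.27 at the transition state and C2-S4 with a bond order of 0.45. Along the carbon chain we write down C5-C9 with a bond order of 1.41, C7-C2 with a bond order of 1.27 and C9-C7 with a bond order of 1.44.

Let us turn those bond orders into progress. C5-S4 stands at 63% of its change in bond order, and C2-S4 stands at 44% of its change in bond order. C5-S4 is further along than C2-S4 at the transition state. The two breaking bonds have made 54% of their change in bond order on average at the transition state, and the calculation gives a synchronicity of 0.82 at the transition state. As for the look of the saddle point, the blind forecast that the transition state would be central holds: the transition state is central.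

Now the charges, atom by atom. At the sulfur we have 1.90 e on S4 at the reactant end of the path and 1.51 e on S4 at the transition state. On the methyl side we note -0.28 e on C5 at the reactant end of the path and -0.13 e on C5 at the transition state. On the methylene side the pair is -0.45 e on C2 at the reactant end of the path and -0.36 e on C2 at the transition state.

That leaves the energy, the last line on our board. Unless something else is named, an energy here is an electronic energy at ωB97M-V/def2-TZVP on geometries from B3LYP-D3(BJ)/def2-SVP in the gas phase, and a barrier is counted from the minimum at the reactant end of the path. For the two ends of the step we write down a reaction energy of 14.4 kcal/mol in electronic energy between the minima at the two ends of the path at ωB97M-V/def2-TZVP//B3LYP-D3(BJ)/def2-SVP in the gas phase. Between those ends, the path runs in one stage. The climb itself comes out as a 32.5 kcal/mol barrier in electronic energy above the minimum at the reactant end of the path at ωB97M-V/def2-TZVP//B3LYP-D3(BJ)/def2-SVP in the gas phase. The blind forecast of 31.0 kcal/mol for the barrier in electronic energy above the minimum at the reactant end of the path at ωB97M-V/def2-TZVP//B3LYP-D3(BJ)/def2-SVP in the gas phase lies 1.5 kcal/mol under the calculated value and counts as a hit.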